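`N[C:2](=[CH2:4])/[CH:1]=[O+:7]\[O-:5]>>N[C:2]12[O:5][O:7][CH:1]1[CH2:4]2` As drawn, the reactant is a carbonyl oxide whose carbon is attached to a vinyl carbon that bears an amino group and a terminal methylene; the product is a fused bicycle of a cyclopropane and a four-membered peroxide ring. Two bonds form, C2-O5 and C4-C1. Which of the two has come furthest at the transition state: the bond from the terminal oxygen to the amino-bearing carbon, or the bond from the methylene carbon to the carbonyl oxide carbon?

Bond by bond, the Wiberg order (IAO basis, at B3LYP-D3(BJ)/def2-SVP) at the reactant end of the path, then at the transition state, then at the product end: C2-O5 0.00, 0.33, 0.87; C4-C1 0.05, 0.54, 0.95; C4-C2 1.59, 1.23, 0.95; C1-O7 1.46, 1.25, 0.96. The bond C4-C1 joins the methylene end to the carbon of the carbonyl oxide group and closes the cyclopropane, while C2-O5 closes the peroxide ring, and among the bonds that form or break the one furthest along at the transition state is C4-C1, which forms, at 54% of its change in bond order; the one least far along is C2-O5, which forms, at 38%.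

The IAO charges on the labelled atoms, at B3LYP-D3(BJ)/def2-SVP, in e, again at the reactant end of the path, the transition state and the product end: O5 -0.43, -0.45, -0.26; C2 0.10, 0.22, 0.28; C4 -0.36, -0.38, -0.31; C1 0.14, 0.14, 0.05; O7 0.03, -0.13, -0.22. O7 is the central oxygen of the carbonyl oxide group, drawn with a formal positive charge between C1 and the terminal oxygen; among the labelled atoms O7 has become more negative by 0.16 e on the way to the transition state, more than any other. C2 is the carbon that holds the amino group and sits between the methylene carbon and the carbonyl oxide carbon, and in the calculation the largest shift toward positive charge among the labelled atoms on the way to the transition state is C2's: 0.12 e. Taken together, the labelled atoms bear more charge, whatever its sign, at the transition state than at either end of the path. The Wiberg orders of an atom's own changing bonds, summed at the reactant end of the path, then at the transition state, then at the product end: C2 (C2-O5 and C4-C2): 1.59, 1.56, 1.82, with a value at the transition state that is neither its lowest nor its highest by as much as 0.10. For the closure of both rings in the same step the calculation gives a barrier in electronic energy above the minimum at the reactant end of the path at ωB97M-V/def2-TZVP//B3LYP-D3(BJ)/def2-SVP in the gas phase that comes to 37.6 kcal/mol.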